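`c1cc2n(CC3CC3)c(nc2cc1S(=O)(CC1[CH2:5][N:6]([CH2:7]1)[C:4]([NH2:2])=[O:1])=O)CC(C)(C)C`

I start at C4. It carries O1, the nitrogen N2 with its hydrogens, and N6 of a four-membered ring. Here is the whole molecule: `c1cc2n(CC3CC3)c(nc2cc1S(=O)(CC1[CH2:5][N:6]([CH2:7]1)[C:4]([NH2:2])=[O:1])=O)CC(C)(C)C`. The ring carbon across from N6 carries a sulfonylmethyl arm out to the benzimidazole. C4-N6 is the moving part. The step is a rotation around the bond from carbon to nitrogen in a urea. I picture the ring swinging about that bond while the rest rides along. OrbMol v2 (a neural network potential) produced both energies and geometries.

The forecaster saw the kind of step, the drawing and a short note on the start, and no number. It reasoned that C5 and C7 were nearly equivalent, with the sulfone and benzimidazole far off and adding only a small electrostatic bias, so it took the two ends as almost equal in energy. It put the barrier down mainly to the lost donation from N6 into the carbonyl. It judged that cost modest, first because N2 competed for the same carbonyl and would donate harder as N6 turned away. Next it reasoned that the strained ring already inclined N6 toward a pyramid, and that the tied-back ring carbons added little hindrance on the way up. At the saddle it pictured N6 strongly pyramidal, with its lone pair square to the carbonyl system, C4-N6 stretched toward a single bond, C4-N2 tightened and C4-O1 slightly contracted.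

Gas-phase electronic energy is meant, measured from the starting form, unless noted. The computation yields a barrier of 8.6 kcal/mol in electronic energy. The path started from one starting conformer. The guess of 10.8 kcal/mol for the barrier in electronic energy was 2.2 kcal/mol too high. I also get 8.8 kcal/mol as the free energy of activation at 298 K and one atmosphere (Grimme's treatment of low modes). Just one of the two paths over the top was computed. I note where these numbers come from. OrbMol v2 was fitted to ωB97M-V with def2-TZVPD.

I turn to the ends. The end lies at 0.0 kcal/mol in electronic energy against the start, which counts as level. The free energy of the step at 298 K comes to -0.3 kcal/mol. C7 and C5 trade places: C7 is on the side of O1 in the first minimum, C5 in the second minimum. C7 and C5 are alike in the drawing, so any gap between the ends comes from the shape of the rest.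

Now I check the axis. C4-N6 is 1.37 Å in the first minimum, 1.44 Å in the transition state and 1.37 Å in the second minimum. The guess of 1.44 Å for the axis at the transition state met the computed value. Next I look at N6 and its ring. The sum of the three bond angles at N6 is 343° in the first minimum, about 320° at the saddle point and 343° in the second minimum. At the transition state the dihedral angle O1-C4-N6-C7 comes to 50°; it is about -20° in the first minimum and about 145° in the second minimum. In the first minimum the torsion O1-C4-N6-C5 is about -145°, at the saddle point -52°, in the second minimum about 20°. At the transition state both groups on N6 lean toward O1, one on each face of the carbonyl plane. Then I read the other bonds at C4. At the transition state C4-N2 measures 1.35 Å; it is 1.38 Å in the first minimum and 1.38 Å in the second minimum. At the saddle point C4-O1 is 1.21 Å; it is 1.22 Å in the first minimum and 1.22 Å in the second minimum. I watch N2 last. The departure from flat about C4-N2 reads about 0° at the transition state, against about 25° in the first minimum and about 25° in the second minimum. A turn about C4-N2 comes with the motion.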